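One bond to make and one to break: in `c1(Nc2c[c:5](nc(n2)SC)[Cl:9])c(-c2[nH]c3c(cc(C)cc3)n2)n[nH]c1.C1CCC[NH:1]1>>c1([nH]c2ccc(C)cc2n1)-c1n[nH]cc1Nc1c[c:5]([NH+:1]2CCCC2)nc(n1)SC.[Cl-:9]`, C5-N1 forms and C5-Cl9 breaks. The change drawn is an attack of a neutral amine at a heteroaryl carbon that carries chlorine.

What do the drawn structures hold? The substrate's pyrimidine ring has six atoms, two of them nitrogen. In that ring C5 bears Cl9. The pyrrolidine is a ring of five atoms. Its nitrogen N1 carries one hydrogen. In the product as drawn, N1 keeps that hydrogen and bears a positive formal charge, and Cl9 stands apart as an anion.

How high is the barrier of this step, and which number does that word mean? What happens to it when the kind of energy changes? And what happens when the count begins elsewhere?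

For the energies, the zero is the isolated molecules, in gas-phase electronic energy, where nothing else is named. Behind both geometries and energies stands the neural network potential OrbMol v2. The calculation yields a 13.7 kcal/mol barrier above the separate molecules, in electronic energy. The path started from a single initial conformer.

Next comes the kind of energy. In the treatment after Grimme, each vibration's entropy lies between that of a harmonic oscillator and that of a free rotor, the softer the vibration the closer to the rotor, while zero-point energy and enthalpy stay harmonic. With this treatment the saddle point carries a 29.0 kcal/mol barrier above the separate molecules, in free energy (low modes treated after Grimme, at 298 K and 1 atm). In free energy, the barrier counted from the separate molecules stands 15.3 kcal/mol higher than in electronic energy.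

From where is the count made? Two partners offer two zeros, and the distance between them is a number of its own. The electronic barrier is 5.4 kcal/mol higher from the complex of both partners than from the separate molecules. This second zero gives a 19.1 kcal/mol barrier above the two partners' complex, in electronic energy. Its counterpart for the other kind of energy is a 21.4 kcal/mol barrier above the complex of the two partners, in free energy.

What lies on the far side of the saddle point? There stand the product with its new C5-N1 bond and the chloride ion.

The step has a reaction energy of -25.2 kcal/mol from start to end of the path, with the products together as an ion pair (the zero here is the complex, not the separate molecules), in electronic energy. The potential mimics ωB97M-V in def2-TZVPD. To agree with DFT on similar steps, the energy of the saddle point was lowered by three tenths of a kcal/mol.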